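Start with the ring of five reacting atoms at the saddle point, and take its members from the reaction as drawn: `COC(=O)[N:4]=[N+:7]=[N-:9].CC(C)/[CH:5]=[CH:6]\C>>COC(=O)[N:4]1[N:7]=[N:9][C@@H:5](C(C)C)[C@H:6]1C`. Walk round it with me. N4, N7 and N9 are the three nitrogens of the azide chain, and N4 carries the ester group. C5 and C6 are the two alkene carbons: C5 bears the isopropyl group and C6 bears a methyl group.

Which bonds must change? Read the product and you see that N4-C6 forms and N9-C5 forms, with the two ends of the chain closing onto the two alkene carbons. C6-C5 drops to a single bond, and N4-N7 drops to a single bond as well. As drawn, from left to right, this step is a 1,3-dipolar cycloaddition of an azide to an alkene.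

Where do the structures come from? The saddle point and the minima on both sides were optimised at B3LYP-D3(BJ)/def2-SVP, and each other level you meet today is a single point on those geometries. Two questions are open. How high is this barrier? And how far does that number differ from level to level? Keep this in mind from here on: the setting, unless another is named: electronic energy, B3LYP-D3(BJ)/def2-SVP, the gas phase, with a barrier measured from the separated molecules.

Take the shifts in turn. What does a new functional on the same basis set do? In electronic energy in the gas phase, the change from B3LYP-D3(BJ)/def2-SVP to PBE0-D3(BJ)/def2-SVP//B3LYP-D3(BJ)/def2-SVP moves the barrier, counted from the separated molecules, by 0.6 kcal/mol: the two values count as about the same. And a new basis set under that functional? In electronic energy in the gas phase, the change from B3LYP-D3(BJ)/def2-SVP to PBE0-D3(BJ)/def2-TZVP//B3LYP-D3(BJ)/def2-SVP raises the barrier, counted from the separated molecules, by 4.4 kcal/mol. Now a third functional, back on the first basis set? In electronic energy in the gas phase, the change from B3LYP-D3(BJ)/def2-SVP to ωB97X-D/def2-SVP//B3LYP-D3(BJ)/def2-SVP raises the barrier, counted from the separated molecules, by 5.0 kcal/mol.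

How high, then, is the barrier itself? Level after level on the same structures (the saddle point and the minima on both sides, from B3LYP-D3(BJ)/def2-SVP), the barrier in electronic energy above the separated molecules in the gas phase reads 13.3 kcal/mol at B3LYP-D3(BJ)/def2-SVP, 13.9 kcal/mol at PBE0-D3(BJ)/def2-SVP, 17.7 kcal/mol at PBE0-D3(BJ)/def2-TZVP and 18.3 kcal/mol at ωB97X-D/def2-SVP.

Now compare the two ends of the step, product against reactants, in the same order of levels. What do you find for the whole reaction? You start from a reaction energy of -31.3 kcal/mol between the separate, relaxed molecules of the two sides, in electronic energy at B3LYP-D3(BJ)/def2-SVP in the gas phase. Next comes a reaction energy of -38.7 kcal/mol between the separate, relaxed molecules of the two sides, in electronic energy at PBE0-D3(BJ)/def2-SVP//B3LYP-D3(BJ)/def2-SVP in the gas phase. Then you reach a reaction energy of -33.0 kcal/mol between the separate, relaxed molecules of the two sides, in electronic energy at PBE0-D3(BJ)/def2-TZVP//B3LYP-D3(BJ)/def2-SVP in the gas phase. Finally, you have a reaction energy of -38.1 kcal/mol between the separate, relaxed molecules of the two sides, in electronic energy at ωB97X-D/def2-SVP//B3LYP-D3(BJ)/def2-SVP in the gas phase.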